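`C[C:1](C(=O)[N:9](N)[CH:4](C)C)=[O:8]`

An isopropyl group sits on the amide nitrogen N9, and a ketone stands next to the amide carbon, in the step `C[C:1](C(=O)[N:9](N)[CH:4](C)C)=[O:8]>>C[C:1](/C([O-])=[N:9]/N)=[O+:8]/[CH:4](C)C`. Read the drawing slowly and trust nothing beyond it. C4 is the central carbon of the isopropyl group. N9 also carries an amino group. The amide carbon is joined to C1, and C1 bears a methyl group and the ketone oxygen O8. On the right-hand side C4 is bound to O8, so C4-O8 forms and C4-N9 breaks. The amino group stays on N9. The right-hand structure carries a formal positive charge on O8 and a formal negative charge on the oxygen of the former amide group.

The forecaster reasoned that both bonds would be coupled through the same carbon C4. It expected them to change together, in a single stage with one transition state. The forecaster argued that a charge-separated product would cost a great deal. It concluded that the reaction would be strongly uphill and that the transition state would sit late. The forecaster judged that the ketone oxygen would be only a modest nucleophile and that the amide nitrogen would be a poor leaving group. It expected a barrier above those of ordinary organic rearrangements.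

Now for the calculation, and two conventions. Barriers are counted from the minimum at the reactant end of the path; unless something else is named they are given in electronic energy, in the gas phase, at B3LYP-D3(BJ)/def2-SVP. Bond orders are Wiberg bond orders in the IAO basis and charges are IAO charges.

Look at C4 and its two partners, N9 and O8. Which distances do C4-N9 and C4-O8 show on the way up? At 25% of the stretch of the path in which the bonds change the electronic energy at B3LYP-D3(BJ)/def2-SVP in the gas phase is 44.7 kcal/mol above the minimum at the reactant end of the path, with C4-O8 at 2.58 Å (bond order 0.02), C4-N9 at 2.09 Å (0.61).

Do C4-N9 and C4-O8 change together, or one after the other? The blind forecast that the two bonds would change together along the path does not hold: along the path C4-N9 changes before C4-O8. Taking each bond on its own, C4-N9 reaches half of its change at 38% of the stretch of the path in which the bonds change, and C4-O8 reaches half of its change at 76% of that stretch.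

Where, along that stretch, is the saddle point? The transition state lies at 67% of that stretch. Which of the two bonds has moved further there? At the transition state, C4-N9 is further along than C4-O8. And by bond order, how far along is the saddle point? The blind forecast that the transition state would be late does not hold: the two forming and breaking bonds have made 56% of their change in bond order at the transition state, on average: by that measure (under 40% early, over 60% late) it is central; where it lies on the way, in per cent of the stretch, is another measure.

How many stages does the passage from N9 to O8 have? The blind forecast that the path would run in one stage holds: the path has a single stage.

How high is that saddle point? The calculation gives a barrier of 69.4 kcal/mol in electronic energy above the minimum at the reactant end of the path at ωB97M-V/def2-TZVP//B3LYP-D3(BJ)/def2-SVP in the gas phase. Beside it stands a barrier of 64.6 kcal/mol in electronic energy above the minimum at the reactant end of the path at B3LYP-D3(BJ)/def2-SVP in the gas phase. The blind forecast of 48.0 kcal/mol for the barrier in electronic energy above the minimum at the reactant end of the path at B3LYP-D3(BJ)/def2-SVP in the gas phase lies 16.6 kcal/mol under the calculated value.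

What remains of C4-N9 once the top is passed, and how much of C4-O8 is there? At 75% of the stretch of the path in which the bonds change the electronic energy at B3LYP-D3(BJ)/def2-SVP in the gas phase is 63.0 kcal/mol above the minimum at the reactant end of the path, with C4-O8 at 2.03 Å (bond order 0.42), C4-N9 at 2.60 Å (0.10).

The point at 75% of that stretch is not the path's end: its energy stands 31.4 kcal/mol above the minimum at the product end of the path. The calculation finds a 31.6 kcal/mol reaction energy in electronic energy between the minima at the two ends of the path at B3LYP-D3(BJ)/def2-SVP in the gas phase.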